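`Clc1ccc(C(c2ccc(Cl)cc2)[S@H+:7][SiH2-:6])cc1`

Two bonds are at stake, Si6-H7 forms and S7-H7 breaks, in this reaction: `Clc1ccc(C(c2ccc(Cl)cc2)[S@H+:7][SiH2-:6])cc1>>Clc1ccc(C(c2ccc(Cl)cc2)[S:7][SiH3:6])cc1`. As drawn, from left to right, this step is a shift of a hydrogen from sulfur to silicon in the Lewis adduct of a silylene with a single thiol molecule, the second half of the insertion into the S-H bond, computed in the gas phase. What do you have on the left? Start at S7, which carries a formal positive charge and three partners: H7, Si6 and a carbon. That carbon bears one hydrogen and two benzene rings, and each ring has a chlorine para to the point of attachment. The two rings are alike as drawn. Now look at Si6. It carries a formal negative charge and three partners as well: S7 and two hydrogens that have no labels. And on the right? H7 has passed from S7 to Si6. Silicon now has four partners: H7, the two unnamed hydrogens and S7. Sulfur is left with two partners, Si6 and the carbon. Where have the charges gone? The product is drawn with none at all, whereas the reactant has the plus and the minus on neighbouring atoms. What about the stereo mark in the labelled reactant? S7 is drawn there as a stereocentre with three different partners and a lone defined configuration. The sulfur of the product carries no such mark.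

The structures are the gas-phase ones throughout, and a solvent model is laid on them in single-point calculations; one level serves throughout, B3LYP-D3(BJ)/def2-SVP, and the energies are electronic; the zero of every barrier is the reactant at its lowest located minimum. The barrier of this step is 14.8 kcal/mol in the gas phase, 16.9 kcal/mol in a conductor-like polarizable continuum model of toluene; that makes a shift of +2.1 kcal/mol. With 141 steps of this class counted, eight of ten shifts lie from +1.5 kcal/mol to +2.4 kcal/mol, around a median of +2.0 kcal/mol; this step belongs to those counted and lies within that span. Turning to a further step of this class, the estimate of the barrier in the conductor-like model of toluene is the value in the gas phase plus 2.0 kcal/mol; the margin that goes with the estimate is 0.5 kcal/mol, the span's greatest distance from the median; that margin is on the change of medium alone. On the present step 14.8 kcal/mol plus 2.0 kcal/mol comes out at 16.8 kcal/mol, beside 16.9 kcal/mol computed in the conductor-like model of toluene, a distance of 0.1 kcal/mol, inside the margin; with nothing added the gap would be 2.1 kcal/mol.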